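`Cl[C:7]([CH:5]=[CH2:6])=[CH2:2].N#C/[CH:3]=[CH:9]/Cl`

How high is the barrier of this step, and what margin do I keep for a further step of its class?

Let us start with the ring of six reacting atoms at the saddle point, C2, C7, C5, C6, C3 and C9, which belong to this reaction: `Cl[C:7]([CH:5]=[CH2:6])=[CH2:2].N#C/[CH:3]=[CH:9]/Cl>>N#C[C@H:3]1[CH2:6][CH:5]=[C:7](Cl)[CH2:2][C@@H:9]1Cl`. The step drawn here, read from left to right, is a Diels-Alder reaction. The transition state is exo, with the cyano group as the reference group.

The diene is `Cl[C:7]([CH:5]=[CH2:6])=[CH2:2]`. Its four carbons run from the methylene end C2 through C7 and C5 to the methylene end C6. C7 carries a chlorine atom, and the double bonds are C7-C2 and C6-C5. The dienophile is `N#C/[CH:3]=[CH:9]/Cl`, with its double bond at C3-C9. C3 carries the cyano group and C9 a chlorine atom, and these two groups are drawn trans across that bond.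

Two bonds form: C6-C3 joins one end of the diene to the cyano-bearing carbon, and C2-C9 joins the other end to the chlorine-bearing carbon. C6-C5, C7-C2 and C3-C9 each drop to a single bond, and C5-C7 rises to a double bond. The product, `N#C[C@H:3]1[CH2:6][CH:5]=[C:7](Cl)[CH2:2][C@@H:9]1Cl`, has a new six-membered ring of carbon atoms, in which C3 and C9 each bear one hydrogen and are stereocentres.

Both barriers count from the separated molecules, at B3LYP-D3(BJ)/def2-SVP, with geometries and harmonic frequencies of that level, as ideal gases at 298.15 K and 1 atm each; in this class two molecules meet at the saddle point. Zero-point energy, thermal enthalpy and entropy all change on the way up; the first two changes, and minus the temperature times the third, make the electronic barrier a free energy of activation. This step has an electronic barrier of 13.9 kcal/mol; in free energy it stands at 28.5 kcal/mol: a correction of +14.6 kcal/mol. At the saddle point the two partners travel and tumble as one body; the free motion that is lost shows in the entropy term, +13.8 kcal/mol by itself. Among 3,917 steps of this class the correction runs from +14.2 kcal/mol to +15.8 kcal/mol in four cases of five, with +15.0 kcal/mol as its median; the step told here lies inside that range. A margin of 0.8 kcal/mol around the electronic barrier plus 15.0 kcal/mol took in at least four in five of these steps: keep it for a further step. Applied here the rule yields 28.9 kcal/mol, the calculation 28.5 kcal/mol; that leaves 0.4 kcal/mol, which is inside the margin.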